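In `C/[CH:1]=[CH:5]/N`, an aminopropene, the double bond joins C1 and C5. C1 bears a methyl group and one hydrogen. C5 bears the amino group and one hydrogen, with the nitrogen directly on the reacting carbon. In `C[CH:2](C)[CH3:6]`, isobutane, the central carbon C2 bears H2 and three methyl groups. One of these methyl groups reacts: its carbon is C6, which carries H6 and two further hydrogens. The other two methyl groups on C2 stay as drawn. Neither molecule has a ring or a formal charge.

What is the whole reaction as drawn? It is `C/[CH:1]=[CH:5]/N.C[CH:2](C)[CH3:6]>>C[C:2](C)=[CH2:6].C[CH2:1][CH2:5]N`.

Steps of two public data sets, computed anew, with the same pattern of forming, breaking and order-changing bonds between the same elements make up its class.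

Which bonds break? Isobutane gives up two hydrogens from neighbouring carbons: C2-H2 breaks and C6-H6 breaks.

Where do these two hydrogens go? Both go to the two carbons of the double bond. H2-C5 forms at the carbon with the amino group, and H6-C1 forms at the carbon with the methyl group. Two bonds form and two break.

What happens between the carbons? C2-C6 rises to a double bond, and C5-C1 drops to a single bond. The hydrogens are the only atoms that pass from one molecule to the other.

Which atoms make up the ring at the saddle point? The reacting atoms form a ring of six atoms there: C1, C5, H2, C2, C6 and H6.

What is new in the products? In `[CH2:6]=[C:2](C)C`, isobutene, C2 bears no hydrogen and C6 is a methylene end. In `C[CH2:1][CH2:5]N`, propylamine, the chain is saturated: C5 holds the amino group and two hydrogens, and C1 holds the methyl group and two hydrogens.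

Barriers from the separated molecules, in electronic energy, in the gas phase, on geometries optimised at B3LYP-D3(BJ)/def2-SVP. This step's barrier reads 56.2 kcal/mol at M06-2X/def2-TZVP and 56.6 kcal/mol at ωB97M-V/def2-TZVP, a move by +0.4 kcal/mol. The 71 steps of its class computed alike show +0.4 kcal/mol in the median for that change, eight of ten between -0.2 kcal/mol and +1.1 kcal/mol: this step lies inside that span. The class's median move, +0.4 kcal/mol, is small: what counts on a next step of this class computed alike is the allowance: the barrier at M06-2X/def2-TZVP with the median added came within 0.7 kcal/mol of the barrier at ωB97M-V/def2-TZVP in eight of ten or more of these steps. For this step too the sum came within the allowance: 56.6 kcal/mol, 0.0 kcal/mol from its barrier at ωB97M-V/def2-TZVP; without the median added the miss is 0.4 kcal/mol; this step is one of the 71 steps counted.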